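The bonds to be made and broken are read from the labels of `Clc1ccc([CH:1]=[N+:5]=[N-:9])cc1.C[C:7]#[C:3]Br>>C[C:7]1=[C:3](Br)[C@@H:1](c2ccc(Cl)cc2)[N:5]=[N:9]1`. As drawn, from left to right, this step is a 1,3-dipolar cycloaddition of a diazo compound to an alkyne. The diazo compound `[N-:9]=[N+:5]=[CH:1]c1ccc(Cl)cc1` has a carbon, C1, that carries one hydrogen and a phenyl ring with a chlorine para to C1. C1 is doubly bonded to N5, the central nitrogen, which bears a formal positive charge, and the outer nitrogen, N9, bears a formal negative charge. The alkyne `C[C:7]#[C:3]Br` has two different ends: its triple bond C3-C7 has bromine on C3 and a methyl group on C7. Two bonds form. The new bond C1-C3 joins the diazo carbon to the bromine-bearing alkyne carbon, and the new bond N9-C7 joins the outer nitrogen to the methyl-bearing alkyne carbon. No bond breaks outright. C1-N5 drops to a single bond, and C3-C7 drops to a double bond. N9-N5 is drawn as a double bond on both sides of the arrow. At the saddle point the reacting atoms form a ring of five atoms. The product `C[C:7]1=[C:3](Br)[C@@H:1](c2ccc(Cl)cc2)[N:5]=[N:9]1` is a neutral five-membered ring in which the two formal charges are gone and the two new bonds close the cycle. C3 bears the bromine, C7 bears the methyl group, and C1 is now a tetrahedral stereocentre bearing its hydrogen and the chlorophenyl ring. The geometries come from B3LYP-D3(BJ)/def2-SVP; the barriers, electronic energies in the gas phase, count from the separated molecules. 12.2 kcal/mol at B3LYP-D3(BJ)/def2-SVP, 14.2 kcal/mol at B3LYP-D3(BJ)/def2-TZVP: this step's barrier moves by +2.0 kcal/mol between the two. Eight of ten of the 226 steps of its class computed alike show a move between +1.8 kcal/mol and +4.6 kcal/mol, with a median of +2.8 kcal/mol: this step lies inside that span. For a next step of this class computed alike: add the class's median to the barrier at B3LYP-D3(BJ)/def2-SVP and allow for 1.8 kcal/mol: so near the sum came to the barrier at B3LYP-D3(BJ)/def2-TZVP in eight of ten or more of these steps. Held against this step: the sum, 15.0 kcal/mol, lies 0.8 kcal/mol from the barrier at B3LYP-D3(BJ)/def2-TZVP, 14.2 kcal/mol: inside the allowance.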